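`[CuH:5]<-1<-2(<-[CH:3](=[CH2:4]1)COC(=O)c1cnc(Cl)cn1)<-[P:2](C)(c1c([P]2(C)C)cccc1)C`

Next to Cu5 I find H5, P2 with its partner phosphorus, and the alkene C3-C4 held side-on. I write the step down: `[CuH:5]<-1<-2(<-[CH:3](=[CH2:4]1)COC(=O)c1cnc(Cl)cn1)<-[P:2](C)(c1c([P]2(C)C)cccc1)C>>[Cu:5]<-1(<-[P:2](C)(C)c2c([P]1(C)C)cccc2)[C@@H:3](COC(=O)c1ncc(nc1)Cl)[CH3:4]`

The ligands of Cu5 at the start include bis(dimethylphosphino)benzene. C3 also carries a side chain that ends in an ester of a chlorinated aromatic ring with nitrogen atoms. I leave that chain aside for now and watch the metal. The change drawn is an insertion of an alkene into a copper-hydrogen bond that leaves copper on the inner carbon. Which bonds are made and which are lost? As drawn, C4-H5 forms, and Cu5-H5 and Cu5-C4 break. This is one step of the cycle, from a complex taken as already formed.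

Now my open questions. Which way does the alkene add? The drawing fixed the direction of addition, the calculation did not choose it, and the direction with Cu5 on C4 is not covered here. Does another group of the molecule compete? No other reactive group of the molecule was tried. Which spin state do I take? All three points were treated with paired spins, as a singlet. Behind both energies and geometries stands a neural network potential, OrbMol v2; OrbMol v2 imitates ωB97M-V/def2-TZVPD, and a small network trained at this level on similar steps corrected geometries and energies alike.

What do the three points look like? I begin with the bond being made. C4-H5 goes from 1.65 Å at the saddle to 1.09 Å after the step. Then I turn to the bonds that go. Cu5-H5 is 1.58 Å before the step and 1.60 Å in the transition state. Cu5-C4 is 2.10 Å before the step, 2.07 Å at the transition state and 3.00 Å after the step. Next I look at the carbon backbone. C3-C4 passes from 1.37 Å before the step to 1.43 Å at the saddle point and to 1.53 Å after the step. Then I check what copper keeps. Cu5-C3 is 2.00 Å after the step. At the saddle point Cu5-P2 is 2.25 Å, after the step 2.28 Å.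

How tall is the climb? Gas-phase electronic energy is meant, measured from the first minimum. I reach a saddle point 8.8 kcal/mol above the start. The barrier belongs to one starting conformer. Where does the step end? Counted from the start, the final form is 15.2 kcal/mol lower. I also write down a return barrier of 24.0 kcal/mol. Does anything in these energies call for care? Electronic energies hold no zero-point energy, while a hydrogen moves in this step.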